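Which bonds are made and broken in the step `C[C:1](N)([CH:6]=O)[NH2:4]>>[H]/[N:4]=[C:1](/C)N.O=[CH2:6]`, and what barrier does the calculation give for it? One new bond has to be made, C6-H4, and two have to be broken, N4-H4 and C1-C6, while C1-N4 rises to a double bond. The steps of its class are taken from two public data sets and computed anew: those in which the same pattern of bonds between the same elements forms, breaks and changes in order. The reactant `C[C:1](N)([CH:6]=O)[NH2:4]` is an open chain with no ring, and it carries no formal charge. Its centre is C1, a carbon with four neighbours joined by single bonds: a methyl group, the amino nitrogen N4, a second amino group and the formyl carbon C6. Two amino groups therefore share one carbon, and the aldehyde group stands directly beside them. N4 bears two hydrogens, one of which is H4. C6 bears the aldehyde oxygen through a double bond and one hydrogen of its own. The methyl group and the second amino group stay on C1, and the aldehyde oxygen stays on C6; none of these bonds is on the list of changes. The hydrogen H4 starts on nitrogen and ends on carbon. At the saddle point the reacting atoms C1, N4, H4 and C6 form a ring of four atoms. One molecule gives two, neither of them with a ring or a formal charge. The new double bond C1-N4 makes `[H]/[N:4]=[C:1](/C)N` an amidine, in which C1 has three neighbours and N4 bears a single hydrogen. The other product, `O=[CH2:6]`, is formaldehyde, and its carbon C6 now bears the former H4 as its second hydrogen. Electronic energies in the gas phase, barriers from the minimum at the reactant end of the path; both levels on geometries from B3LYP-D3(BJ)/def2-SVP. +0.3 kcal/mol: by so much this step's barrier moves from B3LYP/def2-SVP, 79.3 kcal/mol, to B3LYP-D3(BJ)/def2-SVP, 79.6 kcal/mol. Among the 175 steps of its class computed alike the median move is 0.0 kcal/mol; between -0.5 kcal/mol and +0.6 kcal/mol lie eight of ten: this step lies inside that span. Between B3LYP/def2-SVP and B3LYP-D3(BJ)/def2-SVP the class's median move is small, 0.0 kcal/mol: on a next step of this class computed alike it is the allowance that counts: 0.6 kcal/mol around the barrier at B3LYP/def2-SVP with the median added, as in eight of ten or more of these steps. On this step itself 79.3 kcal/mol with the median added gives 79.3 kcal/mol, 0.3 kcal/mol from the 79.6 kcal/mol at B3LYP-D3(BJ)/def2-SVP: within that allowance; taken as it is, the barrier at B3LYP/def2-SVP misses that at B3LYP-D3(BJ)/def2-SVP by 0.3 kcal/mol; this step is itself among the 175 steps counted.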